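How far along its path does the saddle point of this step lie, and does the step go with its class?

Let us begin at the reactant end of the path, before any bond has started to change. The molecule there is `COC(=O)[C:5]1=[C:2](Cl)[CH2:9][C:4](=O)[O:7][CH2:3]1`. Read it as a walk around one ring. The ring has six members, five carbons and one oxygen. C5 carries the methyl ester group and is joined by a double bond to C2. C2 carries the chlorine atom and is joined by a single bond to C9, a methylene carbon. C9 is bonded to C4, the ring's carbonyl carbon, whose doubly bonded oxygen stands outside the ring. C4 is bonded to O7, the ring oxygen, and O7 to C3, another methylene carbon. C3 closes the walk by its bond to C5.

Now take the whole step as drawn, with the reactant on the left and the two products on the right: `COC(=O)[C:5]1=[C:2](Cl)[CH2:9][C:4](=O)[O:7][CH2:3]1>>COC(=O)[C:5]([C:2](Cl)=[CH2:9])=[CH2:3].O=[C:4]=[O:7]`. The step drawn here, read from left to right, is a retro-hetero-Diels-Alder loss of carbon dioxide from a 3,6-dihydro-2-pyranone to a diene.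

What does that ask of the atoms? Two bonds break, C9-C4 and C3-O7, and both are single ring bonds. The ring is cut into two parts. C3, C5, C2 and C9 stay linked as a chain of four carbons, and C4 stays linked to O7 and to its carbonyl oxygen. Within the chain, C9-C2 rises to a double bond, C5-C3 rises to a double bond, and C2-C5 drops to a single bond. In the other part, O7-C4 rises to a double bond. The chain leaves as the diene `C=C(Cl)C(=C)C(=O)OC`, and the other part leaves as carbon dioxide, `O=C=O`.

Now look at what sits on and beside the reacting atoms. C9 and C3 lose a ring bond each, each bears two hydrogens, and they become the methylene ends of the diene. C4 bears the carbonyl oxygen, which stays on it. C2, bonded to C9, bears the chlorine atom. C5, bonded to C3, bears the methyl ester group. Chlorine and ester stay where they are drawn, on the two inner carbons of the diene, and no hydrogen moves in this step.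

Counted from the minimum at the reactant end of the path, the energies are electronic, at B3LYP-D3(BJ)/def2-SVP in the gas phase; how far a bond has come is measured by the share made of its change in Wiberg bond order from end to end of the path. 41.1 kcal/mol is the barrier, +0.1 kcal/mol the reaction energy. The saddle point in numbers: C9-C4 1.83 Å (bond order 0.55) and C3-O7 2.16 Å (bond order 0.28). On the mean the two breaking bonds have come 57% of their way at the saddle point; the 409 steps of its class computed alike show a median of 53%, eight of ten between 50% and 56%: this step lies at the upper edge of that span, within a point of its end. Cut in two at their median reaction energy, -0.4 kcal/mol, these steps stand so: the half with the lower reaction energies has its saddle points at a median of 53%, the other half at 54%: within a point of each other: in this class the two halves do not part; this step is of the half with the higher reaction energies. Beside two other classes computed alike, from the most downhill on, each with its median reaction energy and the median of how far the bonds have come at its saddle points: a 1,3-dipolar cycloaddition of a nitrile ylide to an alkyne, 46 steps: -91.5 kcal/mol, 16%; a six-electron ring closure of a dienylketene to a cyclohexa-2,4-dienone, 94 steps: -28.2 kcal/mol, 28%; this step's class, 409 steps: -0.4 kcal/mol, 53%. In 0 of every 100 steps of this step's class the bond that stands in C9-C4's place is further along at the saddle point than the one in C3-O7's, in 100 the other way round; in 0 the two are level or no call can be made; in this step C3-O7 is the further along. A next step of this step's class has 3 points to allow for around the class's median: eight of ten or more of its steps keep within that.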